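In `COc1ccc(C[S@@H+:7][SiH2-:3])cc1>>COc1ccc(C[S:7][SiH3:3])cc1` the bond to be made is Si3-H7 and the bond to be broken is S7-H7. As drawn, from left to right, this step is a shift of a hydrogen from sulfur to silicon in the Lewis adduct of a silylene with a single thiol molecule, the second half of the insertion into the S-H bond, computed in the gas phase. The reactant has a three-coordinate sulfur, S7, with a formal positive charge; its three bonds run to H7, to Si3 and to a methylene carbon, and the drawing gives S7 a defined configuration. Si3 bears a formal negative charge and, besides S7, two hydrogens. The two charged atoms of the reactant are direct neighbours. The methylene carbon joins S7 to a six-membered benzene ring, and that ring carries a methoxy group in the para position to the methylene carbon. The product is an uncharged sulfide. Its sulfur, S7, has two bonds, one to the methylene carbon and one to Si3, and the drawing marks a configuration at S7 on the reactant side alone. Si3, now formally neutral, has four bonds: to S7, to the former H7 and to the two hydrogens it bore in the reactant.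

Barriers are heights above the reactant at its lowest located minimum; every structure stays as optimised in the gas phase; a solvent model changes the energy alone; the barriers told here are electronic energies, all at B3LYP-D3(BJ)/def2-SVP. This step's barrier stands at 16.1 kcal/mol in the gas phase and at 20.5 kcal/mol in a conductor-like polarizable continuum model of acetonitrile; that makes a shift of +4.4 kcal/mol. Across the 141 steps counted in this class, this change of medium moves the barrier by +3.7 kcal/mol in the median; +2.8 kcal/mol to +4.6 kcal/mol covers eight of ten steps; this step is one of the counted; it lies within that span. When a further step of the class is taken up, add 3.7 kcal/mol to its barrier in the gas phase to estimate the one in the conductor-like model of acetonitrile, in most cases within 0.9 kcal/mol, the span's greatest distance from the median; the margin takes up the spread of the shift: how near a continuum model comes to a real solvent is another matter. On the present step 16.1 kcal/mol plus 3.7 kcal/mol comes out at 19.8 kcal/mol; the barrier computed in the conductor-like model of acetonitrile is 20.5 kcal/mol; the gap, 0.7 kcal/mol, lies inside the margin; the barrier in the gas phase, left as it is, lies 4.4 kcal/mol from the value computed in the conductor-like model of acetonitrile.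

How often such an estimate holds was counted on some computed cases of the class; for further cases it may hold less often.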